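For the step `CC(C)C[C:5]#[N+:1][N-:3][CH:2]=[C:10](C)[CH3:6]>>CC(C)C/[CH:5]=[N:1]/[N:3]=[CH:2]\[C:10](C)=[CH2:6]`, which bonds change, how far have they come at the transition state, and what does the step cost in energy?

H6-C5 has to form and H6-C6 has to break. The step drawn here, read from left to right, is a [1,6] shift of hydrogen from a methyl group, cis to the dipole on the far carbon of the vinyl group, to the nitrile carbon of an N-vinyl nitrile imine, giving an azine. This shift is one of two rival steps of this nitrile imine, and this calculation does not show it to beat the other, ring closure to a 4H-pyrazole.

The drawn structures show what surrounds these atoms. H6 starts on C6, a methyl carbon attached to C10. C10 also bears a second methyl group and is double-bonded to C2, which carries N3. N3 is bonded to N1, and N1 is triply bonded to C5, the carbon with the branched alkyl group. H6 therefore has to pass from one end of a chain of six atoms, C6, C10, C2, N3, N1 and C5, to the other. The drawing also redistributes the bonds along this chain: C6-C10 rises to a double bond, C10-C2 drops to a single bond, C2-N3 rises to a double bond, and N1-C5 drops to a double bond.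

Does the path pass through an intermediate? The path runs in one stage, and its transition state has a single imaginary frequency of 1286i cm-1.

How long are the two bonds to H6 at that point? The optimised structure has H6-C5 at 1.36 Å and H6-C6 at 1.36 Å at the transition state. For scale, the ends of the path have H6-C6 at 1.11 Å at the reactant end of the path and H6-C5 at 1.10 Å at the product end of the path.

The charges are IAO charges and the bond orders are of Wiberg's kind, in the IAO basis, at B3LYP-D3(BJ)/def2-SVP. How do the two bonds to H6 compare in progress? H6-C6 and H6-C5 are about equally far along at the transition state. In bond order, H6-C5 has covered 48% of the way to its product bond order at the transition state, and H6-C6 has covered 50% of the way to its product bond order.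

Where does this structure lie between reactant and product? The transition state is central, with a synchronicity of 0.98 at the transition state.

What has happened along the chain? The transition state has C6-C10 with a bond order of 1.28 at the transition state and C2-N3 with a bond order of 1.33. Next to them stand C10-C2 with a bond order of 1.48 and N1-C5 with a bond order of 1.94.

Does the migrating hydrogen carry charge with it? The calculation places a charge of 0.13 e on H6 at the reactant end of the path and a charge of 0.13 e on H6 at the transition state.

How high is the transition state, and where does the step end? The setting, unless another is named: electronic energy, ωB97M-V/def2-TZVP//B3LYP-D3(BJ)/def2-SVP, the gas phase, with a barrier measured from the minimum at the reactant end of the path. The climb comes out as a 22.1 kcal/mol barrier above the minimum at the reactant end of the path, in electronic energy at ωB97M-V/def2-TZVP//B3LYP-D3(BJ)/def2-SVP in the gas phase. The step closes with a reaction energy that comes to -25.7 kcal/mol between the minima at the two ends of the path, in electronic energy at ωB97M-V/def2-TZVP//B3LYP-D3(BJ)/def2-SVP in the gas phase.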